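Bonds to make and break, by label, in `COC(=O)C[N@@+:6](C)([CH2:4][C:9]#[CH:8])[O-:3]>>COC(=O)C[N:6](C)[O:3][CH:8]=[C:9]=[CH2:4]`: C8-O3 is made and C4-N6 is broken. As drawn, from left to right, this step is a [2,3] shift of propargylamine N-oxides to O-allenyl hydroxylamines.

Reactant: N6 carries a formal plus charge, O3 a formal minus charge. N6 has four partners, and it is drawn as a stereocentre: O3, a methyl group, C4, and a methylene group that bears the methyl ester. C4 is a methylene carbon bonded to C9, and C9 is triple-bonded to C8, the chain end, which has one hydrogen. Product: the formal charges are gone, and N6 is a neutral nitrogen with three partners and no stereo mark. O3 now bridges N6 and C8. C8, C9 and C4 make up an allene, with one hydrogen and O3 on C8 and two hydrogens on the terminal carbon C4. C9-C4 rises to a double bond, while C8-C9, triple in the reactant, is drawn double in the product.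

No structure was relaxed in a solvent model: each such model acts on the gas-phase geometries as they are; each barrier stands above the reactant at its lowest located minimum; all barriers rest on electronic energies from B3LYP-D3(BJ)/def2-SVP. This step's barrier stands at 18.4 kcal/mol in a conductor-like polarizable continuum model of acetonitrile and at 17.1 kcal/mol in the SMD (solvation model based on density) continuum model of acetonitrile, and the shift is -1.3 kcal/mol. With 36 steps of this class counted, the barrier shifts by a median of -1.1 kcal/mol, in eight of ten steps by -1.7 kcal/mol to -0.8 kcal/mol; this step, itself counted, lies within that span. If a further step of this class is in question, the estimate of the barrier in the SMD model of acetonitrile is the value in the conductor-like model of acetonitrile less 1.1 kcal/mol, in most cases within 0.6 kcal/mol (so far does the span reach from its median); such a margin leaves each model's own error aside; more than half of the median shift is margin here (0.6 kcal/mol of 1.1 kcal/mol): the direction carries to a further step, the size much less so. For the step at hand, 18.4 kcal/mol less 1.1 kcal/mol gives 17.3 kcal/mol; in the SMD model of acetonitrile the calculation finds 17.1 kcal/mol; the gap, 0.2 kcal/mol, lies inside the margin; without the 1.1 kcal/mol of the rule the gap is 1.3 kcal/mol.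

How often such an estimate holds was counted on some computed cases of the class; for further cases it may hold less often.

On the same geometries the more reliable ωB97M-V/def2-TZVP puts this step's gas-phase barrier 8.8 kcal/mol higher than B3LYP-D3(BJ)/def2-SVP does.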